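Let us start with what stands on the board. One partner is `C/[CH:8]=[CH:4]/[CH:6]=[CH:5]/Cl`, the other `CC(=O)OC[CH:9]=[O:3]`. In the first molecule C8 carries a methyl group and C5 carries the chlorine, and C4 and C6 stand between them as the two inner carbons. In the second molecule C9 carries the acetoxymethyl group and a hydrogen, and it is double-bonded to O3. So the methyl group and the chlorine sit directly on the two ends of the diene, and the acetoxymethyl group sits directly on the carbon of the carbonyl group.

Now the fork. The carbonyl group can meet the two ends of the diene in two ways. In `C/[CH:8]=[CH:4]/[CH:6]=[CH:5]/Cl.CC(=O)OC[CH:9]=[O:3]>>CC(=O)OC[C@H:9]1[C@@H:8](C)[CH:4]=[CH:6][C@@H:5](Cl)[O:3]1` C8-C9 forms and C5-O3 forms, and this is the pairing of path 1 and path 2. In `C/[CH:8]=[CH:4]/[CH:6]=[CH:5]/Cl.CC(=O)OC[CH:9]=[O:3]>>CC(=O)OC[C@H:9]1[C@H:5](Cl)[CH:6]=[CH:4][C@H:8](C)[O:3]1` C5-C9 forms and C8-O3 forms, and this is the pairing of path 3 and path 4. In each case C8-C4 drops to a single bond, C6-C5 drops to a single bond, C9-O3 drops to a single bond, and C4-C6 rises to a double bond. The product is a ring of six atoms with O3 in it. Each pairing then goes by two names, with the acetoxymethyl group as the reference group: path 1 is endo and path 2 exo, path 3 is endo and path 4 exo.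

What would one expect from these structures alone? The forecaster reasoned that the lone pairs of the chlorine on C5 would feed electron density into the diene. It reasoned that the opposite end C8 would then be the more nucleophilic carbon. The forecaster expected that C9 would act as the electrophilic end of the carbonyl group and would pair with C8, with O3 closing onto C5. The forecaster thought that the chlorine and the ring oxygen on one carbon would add stabilization at the transition state. The forecaster expected that path 1 and path 2 would have barriers well below those of path 3 and path 4. The forecaster thought that the acetoxymethyl group would have no real capacity to reward an endo approach. It judged that within each pairing the exo path would have the lower barrier.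

The setting, unless another is named: electronic energy, ωB97M-V/def2-TZVP//B3LYP-D3(BJ)/def2-SVP, the gas phase, with a barrier measured from the separated molecules. The blind forecast that the barriers would rise in the order path 2, path 1, path 4 and path 3 does not hold: in rising order of the barrier in electronic energy above the separated molecules at ωB97M-V/def2-TZVP//B3LYP-D3(BJ)/def2-SVP in the gas phase: path 3, 20.4 kcal/mol, and path 4, 21.0 kcal/mol, about the same; path 1, 23.1 kcal/mol, and path 2, 24.1 kcal/mol, about the same.

Side by side in the calculation, the barrier in electronic energy above the separated molecules at ωB97M-V/def2-TZVP//B3LYP-D3(BJ)/def2-SVP in the gas phase of path 4 and that of path 3 lie 0.6 kcal/mol apart, which counts as about the same. Path 3 and path 4 lie too close to name a winner. Across the two pairings, the barrier in electronic energy above the separated molecules at ωB97M-V/def2-TZVP//B3LYP-D3(BJ)/def2-SVP in the gas phase of path 3 lies 2.7 kcal/mol below that of path 1. Over all four paths we have a range of 3.7 kcal/mol between the lowest and the highest value of the barrier in electronic energy above the separated molecules at ωB97M-V/def2-TZVP//B3LYP-D3(BJ)/def2-SVP in the gas phase in the series.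

What do the four saddle points look like? Bond orders are Wiberg bond orders in the IAO basis and charges are IAO charges, at B3LYP-D3(BJ)/def2-SVP. The transition state is central in all four paths. We take the pairing of path 1 and path 2 to begin with. The optimised structure of path 1 shows C8-C9 at 2.00 Å and C5-O3 at 2.03 Å at the transition state of path 1, and C8-C9 is further along than C5-O3 at the transition state of path 1. The optimised structure of path 2 shows C8-C9 at 2.02 Å and C5-O3 at 2.03 Å at the transition state of path 2; at the transition state of path 2, C8-C9 is further along than C5-O3. Now the other pairing, with C5-C9 and C8-O3 as the new bonds. Path 3 shows C5-C9 at 2.03 Å and C8-O3 at 2.03 Å at the transition state of path 3. Path 4 shows C5-C9 at 2.03 Å and C8-O3 at 2.04 Å at the transition state of path 4.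

Next we read the charges on the two carbons of the new carbon-carbon bond, path by path. Path 1 has -0.13 e on C8 at the transition state of path 1 and 0.15 e on C9. Path 2 has -0.14 e on C8 at the transition state of path 2 and 0.13 e on C9. Path 3 has -0.16 e on C5 at the transition state of path 3 and 0.16 e on C9. Path 4 has -0.16 e on C5 at the transition state of path 4 and 0.14 e on C9.

We turn at last to the four rings as drawn at the product side. In the calculation, in rising order of the reaction energy in electronic energy between the separate, relaxed molecules of the two sides at ωB97M-V/def2-TZVP//B3LYP-D3(BJ)/def2-SVP in the gas phase: path 2, -32.0 kcal/mol; path 3, -30.0 kcal/mol; path 4, -28.6 kcal/mol, and path 1, -28.3 kcal/mol, about the same. Does the reaction energy go along with the barrier here? Among the four paths, in two of the three pairs that differ in both, the lower barrier in electronic energy above the separated molecules at ωB97M-V/def2-TZVP//B3LYP-D3(BJ)/def2-SVP in the gas phase goes with the higher reaction energy between the separate, relaxed molecules of the two sides, in the other one with the lower: the two do not go one way together; in one further pair the barrier differs though the reaction energy does not.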